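`O=[C:5]1[CH2:7][C:6](Br)=[C:4](C(F)(F)F)[CH2:8][O:2]1>>O=[C:5]=[O:2].FC(F)(F)[C:4]([C:6](Br)=[CH2:7])=[CH2:8]`

`N#Cc1ccc([C:6]2=[C:4](C(F)(F)F)[CH2:8][O:2][C:5](=O)[CH2:7]2)cc1>>N#Cc1ccc([C:6]([C:4](C(F)(F)F)=[CH2:8])=[CH2:7])cc1.O=[C:5]=[O:2]`

The pair shown is made of two reactions of a single class: from left to right as drawn, a retro-hetero-Diels-Alder loss of carbon dioxide from a 3,6-dihydro-2-pyranone to a diene each time.

Both reactions have on the left-hand side a single molecule built on one frame: a six-membered ring of C5, C7, C6, C4, C8 and O2, with a carbonyl oxygen on C5, a double bond between C6 and C4, and the trifluoromethyl group on C4. On the right-hand side of each stand two molecules: carbon dioxide, made up of C5, O2 and the carbonyl oxygen, and an open-chain diene, with C7, C6, C4 and C8 in a row and methylene ends at C7 and C8. The ring is gone on the right-hand side, with C7-C5 and C8-O2 broken. In both reactions C7-C6 rises to a double bond, C4-C8 rises to a double bond and O2-C5 rises to a double bond, while C6-C4 drops to a single bond.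

The one group that is changed is the substituent on C6. In the bromo member it is a bromine atom. In the 4-cyanophenyl member it is a benzene ring joined to C6 through one ring carbon, with the cyano group on the ring carbon opposite. On both sides of each reaction the group sits directly on C6, an atom whose bonds change: a ring atom on the left-hand side, an inner diene carbon on the right-hand side. The cyano group lies further off, with the benzene ring between it and C6.

At neither level is a structure relaxed again: reactants and products stand as optimised at B3LYP-D3(BJ)/def2-SVP; for both members the reaction energy is taken between the separate, relaxed molecules of the two sides, right-hand side less left-hand side; gas phase and electronic energy are common to the four reaction energies; which member has the lower, that is the more negative, reaction energy is said only for differences above 1.0 kcal/mol. Taken at M06-2X/def2-TZVP, the reaction energy is -1.2 kcal/mol in the bromo member's case and -0.1 kcal/mol in the 4-cyanophenyl member's; the bromo member's reaction energy is the lower of the two, by 1.1 kcal/mol. At ωB97M-V/def2-TZVP the bromo member shows a reaction energy of -0.8 kcal/mol, the 4-cyanophenyl member one of 0.4 kcal/mol; the bromo member's reaction energy is the lower of the two, by 1.2 kcal/mol. Run the 4-cyanophenyl member's reaction forwards and the bromo member's backwards, on paper: the energy of that exchange is the 4-cyanophenyl member's reaction energy less the bromo member's. From M06-2X/def2-TZVP to ωB97M-V/def2-TZVP, +0.4 kcal/mol is the shift of the bromo member's reaction energy and +0.5 kcal/mol that of the 4-cyanophenyl member's: the difference goes from +1.1 kcal/mol to +1.2 kcal/mol, a change of 0.1 kcal/mol. The count for this class covers 387 pairs built from 306 reactions: a reaction energy shifts by 0.3 kcal/mol in the median, a difference by 0.3 kcal/mol (sizes only); eight in ten differences change by 0.6 kcal/mol at most; a lower member can be named at M06-2X/def2-TZVP in 272 pairs: at ωB97M-V/def2-TZVP the same member is lower in 255, the other in none, and the call is too close in 17; this pair is part of that count. Given a further pair from this class, the difference at ωB97M-V/def2-TZVP can be put equal to the one at M06-2X/def2-TZVP, a rule that is off by 0.6 kcal/mol or less eight times out of ten; in 255 of the 272 ranked pairs the lower member stays the same; for a single reaction energy the median shift, 0.3 kcal/mol, is not above the 0.3 kcal/mol by which a difference changes; agreement between the two settings is counted; the accuracy of either level is a separate matter. This pair's own difference changes by 0.1 kcal/mol between the two settings, within the rule's 0.6 kcal/mol; and the bromo member keeps the lower reaction energy from M06-2X/def2-TZVP to ωB97M-V/def2-TZVP.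

How often such an estimate holds was counted on some computed cases of the class; for further cases it may hold less often.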